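Reactant end of the path, everything still as drawn on the left: `Clc1ccc(C[C:6]#[CH:7])cc1.C1CO[BH:3]O1>>Clc1ccc(C/[CH:6]=[CH:7]/[B:3]2OCCO2)cc1`.

Reading the left side: C7 is the terminal carbon of the triple bond and carries one hydrogen of its own. C6 is the other carbon of that triple bond, tied through a methylene carbon to a benzene ring with chlorine in the para position. B3 carries H3 and two oxygens. The borane's ring has five members: boron, two oxygens and two methylene carbons.

Reading the right side: B3 now sits on the terminal carbon C7, the former H3 sits on C6, and C7-C6 is drawn double. Comparing the two sides, C7-B3 forms, C6-H3 forms and B3-H3 breaks. That makes two bonds that form and one that breaks, all in the same step. The chlorine stays where it is, both oxygens stay on B3, and the ring around B3 stays closed.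

The step drawn here, read from left to right, is a hydroboration of an alkyne by a free monomeric borane, boron and hydrogen adding to one side over four centres.

Ground rules for these notes: here the level is B3LYP-D3(BJ)/def2-SVP in the gas phase, energies are told in electronic energy and a barrier is measured from the complex of the two partners, save where something else is named. Also for these notes, by bond order is meant the Wiberg bond order in the IAO basis.

Now look at C7, B3 and H3, with C6 beside them. In the calculation, once 24% of the stretch of the path in which the bonds change lies behind, the electronic energy at B3LYP-D3(BJ)/def2-SVP in the gas phase has come to 29.6 kcal/mol above the complex of the two partners; C7-B3 measures 2.00 Å (bond order 0.30), C6-H3 measures 2.12 Å (0.01), B3-H3 measures 1.22 Å (0.88).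

Where does the transition state lie on this stretch? The transition state comes at 43% of the stretch of the path in which the bonds change. And what do the three drawn bonds measure at that spot? Once 43% of the stretch of the path in which the bonds change lies behind, the electronic energy at B3LYP-D3(BJ)/def2-SVP in the gas phase has come to 38.5 kcal/mol above the complex of the two partners; C7-B3 measures 1.74 Å (bond order 0.56), C6-H3 measures 1.71 Å (0.16), B3-H3 measures 1.27 Å (0.66).

How high is that saddle point? The calculation finds a barrier of 38.5 kcal/mol in electronic energy above the complex of the two partners at B3LYP-D3(BJ)/def2-SVP in the gas phase. Right beside it stands a barrier of 38.8 kcal/mol in electronic energy above the complex of the two partners at ωB97M-V/def2-TZVP//B3LYP-D3(BJ)/def2-SVP in the gas phase.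

How far have the bond changes come at the transition state? Judged by how far the bond changes have come at the transition state, 34% on average (under 40% early, over 60% late), the transition state is early; the per cent of the stretch says where it lies on the way, which is another measure. Along the path the bonds change in one stage.

Next stop for H3, bonded to B3 on the left of the drawing and to C6 on the right, with C7 in view too: once 97% of the stretch of the path in which the bonds change lies behind, the electronic energy at B3LYP-D3(BJ)/def2-SVP in the gas phase has come to 9.2 kcal/mol below the complex of the two partners; C7-B3 measures 1.53 Å (bond order 0.96), C6-H3 measures 1.11 Å (0.88), B3-H3 measures 1.96 Å (0.04).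

The point at 97% of that stretch is not the path's end: its energy stands 35.8 kcal/mol above the minimum at the product end of the path. The step carries a -45.0 kcal/mol reaction energy in electronic energy between the minima at the two ends of the path at B3LYP-D3(BJ)/def2-SVP in the gas phase.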